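What a forecaster has in this case is the drawing of one step, the bonds that change in it, the level and the medium; what it lacks is any number of the calculation. The step as drawn is `COC(=O)Oc1ccc([C:2]2=[CH:9][C:6](=[O:4])[C:7](=[O:8])[O:10]2)cc1>>COC(=O)Oc1ccc([C:2]([CH:9]=[C:6]=[O:4])=[O:10])cc1.[C-:7]#[O+:8]`. As drawn, from left to right, this step is a loss of carbon monoxide from a furan-2,3-dione to an alpha-oxoketene. The reactant carries a five-membered ring. In that ring C7 is bonded to C6 and O10 and bears O8 as a carbonyl oxygen, C6 bears O4 in the same way, and the aryl group with its carbonate sits on C2. Two bonds break, O10-C7 and C7-C6, so C7 leaves with O8 as carbon monoxide. In the ketene fragment that remains, O10-C2 rises to a double bond, C9-C2 drops to a single bond and C6-C9 rises to a double bond; in the carbon monoxide, C7-O8 rises to a triple bond.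

The forecaster reasoned that breaking two ring bonds at once would be costly, and it judged the barrier by that cost. The forecaster argued that the lone pairs on O10 would help cleave the more polar O10-C7, which it mistook for the weaker bond; the weaker in the reactant is C7-C6, between the adjacent carbonyl groups. It reasoned that C7-C6 would hold longer, since the departing carbon should keep partial bonding to C6 as the ketene built. O10-C7 should then be the more stretched of the two at the saddle point, and C7-C6 should be stretched less. The forecaster concluded that the transition state would lie roughly midway between reactant and product, with both bonds partly broken and carbon monoxide still on its way out.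

The saddle point on this path has a single imaginary frequency of 257i cm-1, and the path has a single stage. The energies come next. The level is ωB97M-V/def2-TZVP//B3LYP-D3(BJ)/def2-SVP in the gas phase and the energies are given in electronic energy, unless something else is named; a barrier is counted from the minimum at the reactant end of the path. For the step as a whole, the calculation gives a reaction energy in electronic energy between the minima at the two ends of the path at ωB97M-V/def2-TZVP//B3LYP-D3(BJ)/def2-SVP in the gas phase that comes to 12.3 kcal/mol. Several functionals address the height of the saddle point. With the saddle point and the minima on both sides kept as optimised at B3LYP-D3(BJ)/def2-SVP, the barrier in electronic energy above the minimum at the reactant end of the path in the gas phase comes to 28.5 kcal/mol at B3LYP-D3(BJ)/def2-SVP, 27.8 kcal/mol at B3LYP/6-31G(d), 31.0 kcal/mol at M06-2X/6-31G(d), 30.1 kcal/mol at ωB97X-D/def2-TZVP and 28.1 kcal/mol at ωB97M-V/def2-TZVP. The blind forecast of 32.0 kcal/mol for the barrier in electronic energy above the minimum at the reactant end of the path at ωB97M-V/def2-TZVP//B3LYP-D3(BJ)/def2-SVP in the gas phase was 3.9 kcal/mol too high.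

The geometry of the ring opening is the next question. The reactant ring has O10-C7 measuring 1.39 Å at the reactant end of the path and C7-C6 measuring 1.56 Å. The optimised saddle-point structure has O10-C7 measuring 2.07 Å at the transition state; the forecast of 2.05 Å for O10-C7 was 0.02 Å too short, which counts as a hit. The same structure has C7-C6 measuring 2.08 Å. The forecast of 1.85 Å for C7-C6 was 0.23 Å too short.

Charges are IAO charges and bond orders are Wiberg bond orders in the IAO basis, at B3LYP-D3(BJ)/def2-SVP. On that footing the two breaking bonds appear as O10-C7 with a bond order of 0.25 at the transition state and C7-C6 with a bond order of 0.35. Around the opening ring the calculation has O10-C2 with a bond order of 1.55, C6-C9 with a bond order of 1.45 and C9-C2 with a bond order of 1.20. The carbon-oxygen bonds at C7 and C6 appear as C7-O8 with a bond order of 2.39 and C6-O4 with a bond order of 1.95. Of the stretching of the two breaking bonds in the imaginary mode, O10-C7 makes up 35%, and of the stretching of the two breaking bonds in the imaginary mode, C7-C6 makes up 65%. Along the path O10-C7 changes before C7-C6, and at the transition state, O10-C7 is further along than C7-C6. O10-C7 stands at 75% of its change in bond order at the transition state, and C7-C6 stands at 60% of its change in bond order. On average the two breaking bonds stand at 68% of their change in bond order, and the structure has a synchronicity of 0.88 at the transition state. On the position of the saddle point along the path, the blind forecast that the transition state would be central does not hold: this is a late transition state.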